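Notes to self, starting from the groups at the reacting atoms as drawn: `C[C:2](=[O:3])[N:7](c1ccc(C#N)cc1)[SiH3:5]>>C/[C:2]([O:3][SiH3:5])=[N:7]\c1ccc(C#N)cc1`.

As drawn, from left to right, this step is a 1,3-shift of a silyl group from nitrogen to oxygen.

The reactant `C[C:2](=[O:3])[N:7]([SiH3:5])c1ccc(C#N)cc1` is an amide. C2 is its carbonyl carbon: it carries a methyl group, a double bond to O3 and a single bond to N7. O3 has C2 as its one neighbour. N7 has three neighbours: C2, Si5 and a carbon of the benzene ring. Si5 is the silicon of the silyl group and carries three hydrogens besides its bond to N7. The benzene ring is six-membered and para-substituted: the cyano group stands on the ring carbon opposite the one attached to N7. No atom bears a formal charge on either side of the arrow, and the two sides are isomers, built from the same atoms.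

Read as a chain, the reacting atoms run Si5, N7, C2, O3. N7, C2 and O3 are the three atoms of the shift, with C2 in the middle. Four bonds change. Si5-N7 breaks and Si5-O3 forms. N7-C2 rises to a double bond, and C2-O3 drops to a single bond. The methyl group, the benzene ring and the cyano group appear in none of these changes.

New in the product `C/[C:2](=[N:7]\c1ccc(C#N)cc1)[O:3][SiH3:5]` are the oxygen-silicon bond and the carbon-nitrogen double bond: O3 now bears C2 and Si5, N7 bears C2 and the benzene ring, and C2 bears the methyl group, O3 and N7.

Both barriers count from the reactant at its lowest located minimum, at B3LYP-D3(BJ)/def2-SVP in the gas phase, with geometries and harmonic frequencies of that level; in this class one molecule passes through the saddle point.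

Vibrations keep half a quantum each even at absolute zero: the zero-point energy; its change on the way to the saddle point goes into the barrier.

This reaction's barrier: 11.6 kcal/mol in electronic energy, 11.6 kcal/mol with zero-point energy; the correction is 0.0 kcal/mol.

Four in five of 104 counted reactions of the class show a correction from -0.8 kcal/mol to -0.3 kcal/mol, median -0.5 kcal/mol.

A margin of 0.3 kcal/mol around the electronic barrier less 0.5 kcal/mol took in at least four in five of these reactions: keep it for a further reaction.

11.6 kcal/mol less 0.5 kcal/mol leaves 11.1 kcal/mol; computed: 11.6 kcal/mol; the gap, 0.5 kcal/mol, lies outside the margin.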